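What does swapping the methoxycarbonyl group on the partner of this diene for a nitro group do to the cycloaddition?

Let us take it slowly and begin with the drawings. The diene `[CH2:4]=[CH:2]/[CH:8]=[CH:3]/OC(C)=O` carries an acetoxy group on C3, one of its two terminal carbons. Its partner is either `[CH2:9]=[CH:6][N+](=O)[O-]`, the nitro member, or `[CH2:9]=[CH:6]C(=O)OC`, the methoxycarbonyl member. In both, the varied group stands on C6, and the other alkene carbon, C9, bears only hydrogens. Two bonds form: C4-C6 and C3-C9. C2-C8 rises to a double bond, while C4-C2, C8-C3 and C6-C9 each drop to a single bond, and a six-membered ring results. The one change therefore sits directly on an atom of a forming bond.

From these structures the forecaster judged the nitro group a much stronger acceptor than the ester group. It reasoned that the nitro group would lower the empty orbital of its partner further and polarize the double bond more strongly. The forecaster expected a larger charge-transfer interaction with the diene in the nitro member. It thought that the ester member would have a weaker interaction at the transition state and a higher barrier. The forecaster concluded that the nitro member would have the lower barrier and put a figure on the gap.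

One convention before any energy: the level is ωB97M-V/def2-TZVP//B3LYP-D3(BJ)/def2-SVP in the gas phase and the energies are given in electronic energy, unless something else is named; a barrier is counted from the separated molecules. As to the order of the two members, the blind forecast that the nitro member would have the lower barrier holds: the barrier in electronic energy above the separated molecules at ωB97M-V/def2-TZVP//B3LYP-D3(BJ)/def2-SVP in the gas phase for the nitro member, 14.0 kcal/mol, is lower than that for the methoxycarbonyl member, 15.8 kcal/mol. The blind forecast of 4.0 kcal/mol for the gap by which the nitro member would lie below the other, both barriers taken in electronic energy above the separated molecules at ωB97M-V/def2-TZVP//B3LYP-D3(BJ)/def2-SVP in the gas phase, came out 2.2 kcal/mol too large. Going from one member to the other, the barrier in electronic energy above the separated molecules at ωB97M-V/def2-TZVP//B3LYP-D3(BJ)/def2-SVP in the gas phase of the nitro member lies 1.8 kcal/mol below that of the methoxycarbonyl member.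

Now look inside the two transition states. In each, the reacting atoms form a ring of six atoms in an endo arrangement, and the methoxycarbonyl member is s-cis. For what comes next, bond orders are Wiberg bond orders in the IAO basis and charges are IAO charges, at B3LYP-D3(BJ)/def2-SVP. The transition state is early in both members. Start with C4-C6, the new bond on the atom that bears the group, then go on to C3-C9 and the charges around them. The two members are about the same in the share of its change in bond order that C4-C6 has made, the share of its change in bond order that C3-C9 has made, the charge on C4, the charge on C3 and the charge on C9, all at the transition state. That leaves C6 itself, the atom with the group on it. The charge on C6 at the transition state of the methoxycarbonyl member, -0.19 e, is more negative than that at the transition state of the nitro member, -0.10 e.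

Then go to where the step ends, with the ring closed: the reaction energy in electronic energy between the separate, relaxed molecules of the two sides at ωB97M-V/def2-TZVP//B3LYP-D3(BJ)/def2-SVP in the gas phase for the nitro member, -51.6 kcal/mol, is lower than that for the methoxycarbonyl member, -47.7 kcal/mol. Finally, take a second look at the two barriers: the barrier in electronic energy above the separated molecules at B3LYP-D3(BJ)/def2-SVP in the gas phase for the nitro member, 7.1 kcal/mol, is lower than that for the methoxycarbonyl member, 9.3 kcal/mol.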